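The trifluoroacetyl member: `C/[N:2]=[N+:8](\C)[N-:4]C(=O)C(F)(F)F.Cl[C:9]#[CH:3]>>C[N:2]1[N:8](C)[N:4](C(=O)C(F)(F)F)[C:9](Cl)=[CH:3]1`. The 4-bromophenyl member: `C/[N:2]=[N+:8](\C)[N-:4]c1ccc(Br)cc1.Cl[C:9]#[CH:3]>>C[N:2]1[N:8](C)[N:4](c2ccc(Br)cc2)[C:9](Cl)=[CH:3]1`.

Taken from left to right as drawn, the one reaction is a 1,3-dipolar cycloaddition of an azimine to an alkyne and so is the other.

Same in both members: the alkyne partner `[CH:3]#[C:9]Cl`, with chlorine on C9 and hydrogen on C3, and the three-nitrogen chain of the azimine, with N2, N8 and N4 in a row. N2 and N8 each carry a methyl group. N2 is double-bonded to N8, N8 has the formal plus charge and N4 the formal minus charge. The left-hand side of each reaction is two separate molecules, azimine and alkyne. The right-hand side is one molecule: `C[N:2]1[CH:3]=[C:9](Cl)[N:4](C(=O)C(F)(F)F)[N:8]1C` for the trifluoroacetyl member, `C[N:2]1[CH:3]=[C:9](Cl)[N:4](c2ccc(Br)cc2)[N:8]1C` for the 4-bromophenyl member. Each product has a five-membered ring made of N2, N8, N4, C9 and C3 and carries no formal charges.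

New on the right-hand side in both: N2-C3 and N4-C9, the two bonds that close the ring. N2-N8 drops to a single bond and C3-C9 drops to a double bond. No pair of atoms bonded on the left-hand side comes apart on the right-hand side.

The one changed group is the substituent on N4: trifluoroacetyl, bonded through its carbonyl carbon, in the trifluoroacetyl member; 4-bromophenyl, bonded through a ring carbon with the bromine at the opposite ring position, in the 4-bromophenyl member. That group sits directly on an atom whose bonds change, on both sides: on the left-hand side on the chain end N4 with the minus charge, on the right-hand side on the ring atom N4, bonded to C9.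

Reaction energies are ranked with their signs, the more negative being the lower, and not ranked at 1.0 kcal/mol or less apart; the structures of reactants and products were optimised once, at B3LYP-D3(BJ)/def2-SVP, and both levels use them; both reaction energies are defined alike: the difference between the separate, relaxed molecules of the two sides, with the left-hand side subtracted; the four reaction energies are electronic energies, computed for the gas phase.

The reaction energies at M06-2X/def2-TZVP are -59.7 kcal/mol (the trifluoroacetyl member) and -56.8 kcal/mol (the 4-bromophenyl member): the trifluoroacetyl member is lower in reaction energy by 2.9 kcal/mol.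

The trifluoroacetyl member has a reaction energy of -63.2 kcal/mol at ωB97M-V/def2-TZVP, the 4-bromophenyl member one of -60.8 kcal/mol; the trifluoroacetyl member's reaction energy is the lower of the two, by 2.4 kcal/mol.

The difference, the 4-bromophenyl member's reaction energy less the trifluoroacetyl member's, is what a formal exchange would cost or give: the 4-bromophenyl member's reaction forwards together with the trifluoroacetyl member's backwards.

Putting ωB97M-V/def2-TZVP in place of M06-2X/def2-TZVP shifts the trifluoroacetyl member's reaction energy by -3.5 kcal/mol and the 4-bromophenyl member's by -4.0 kcal/mol; the difference between the two changes by 0.5 kcal/mol, from +2.9 kcal/mol to +2.4 kcal/mol.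

For 570 pairs from 377 reactions of the class, the median sizes are 2.8 kcal/mol for the shift of a reaction energy and 0.3 kcal/mol for the change of a difference; in eight pairs out of ten the change stays at 0.7 kcal/mol or less; for the 473 pairs that can be ranked at M06-2X/def2-TZVP, the ranking at ωB97M-V/def2-TZVP is the same in 444, reversed in none and too close to call in 29; this pair is part of that count.

If the pair is a new one of this class, carry the difference at M06-2X/def2-TZVP over unchanged; eight times out of ten the difference at ωB97M-V/def2-TZVP lies within 0.7 kcal/mol of that; the lower member stays the lower in 444 of 473 pairs that can be ranked; for a single reaction energy the median shift is 2.8 kcal/mol, two times the difference's 0.3 kcal/mol or more; the counts compare one setting with the other and give no verdict on either level.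

In this pair the difference changes by 0.5 kcal/mol, within the rule's 0.7 kcal/mol; and the trifluoroacetyl member keeps the lower reaction energy from M06-2X/def2-TZVP to ωB97M-V/def2-TZVP.

How often such an estimate holds was counted on some computed cases of the class; for further cases it may hold less often.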